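As drawn, `C=CC[N:8]=[N+:6]=[N-:2].C/[CH:3]=[CH:7]\OC(F)(F)F>>C=CC[N:8]1[N:6]=[N:2][C@H:3](C)[C@@H:7]1OC(F)(F)F` brings two partners together. In the azide, N8 carries an allyl group, N6 stands in the middle of the nitrogen chain and N2 is the end that bears no substituent. In the alkene, C7 carries a hydrogen and the oxygen of a trifluoromethoxy group, while C3 carries a hydrogen and a methyl group. The allyl group keeps its terminal double bond on both sides of the arrow. Two bonds form, N8-C7 and N2-C3. C7-C3 drops to a single bond, and N8-N6 drops to a single bond. In the product, the carbon with the trifluoromethoxy group is bonded to the nitrogen with the allyl group, and the carbon with the methyl group is bonded to N2. The step drawn here, read from left to right, is a 1,3-dipolar cycloaddition of an azide to an alkene. At the saddle point the reacting atoms form a ring of five atoms.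

The saddle point and the minima on both sides were optimised at B3LYP-D3(BJ)/def2-SVP in the gas phase, and every other level in this discussion is a single point on those geometries. How high is the barrier at the geometry's own level? What does each single-point level give for the barrier and the reaction energy, and how large is each shift against the geometry's own level? Unless something else is named, barriers are counted from the separated molecules and given in electronic energy, in the gas phase, at B3LYP-D3(BJ)/def2-SVP. The calculation arrives at a barrier that comes to 13.7 kcal/mol in electronic energy above the separated molecules at B3LYP-D3(BJ)/def2-SVP in the gas phase. The step also carries a -32.9 kcal/mol reaction energy in electronic energy between the separate, relaxed molecules of the two sides at B3LYP-D3(BJ)/def2-SVP in the gas phase.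

The next single point keeps those geometries. Here the saddle point stands at a barrier that comes to 20.3 kcal/mol in electronic energy above the separated molecules at ωB97X-D/6-311+G(d,p)//B3LYP-D3(BJ)/def2-SVP in the gas phase. For the two ends of the step, this single point yields a -36.0 kcal/mol reaction energy in electronic energy between the separate, relaxed molecules of the two sides at ωB97X-D/6-311+G(d,p)//B3LYP-D3(BJ)/def2-SVP in the gas phase. In electronic energy in the gas phase, the change from B3LYP-D3(BJ)/def2-SVP to ωB97X-D/6-311+G(d,p)//B3LYP-D3(BJ)/def2-SVP raises the barrier, counted from the separated molecules, by 6.6 kcal/mol.

One single point remains. The saddle point now comes out with a barrier that comes to 23.5 kcal/mol in electronic energy above the separated molecules at ωB97X-D/def2-TZVP//B3LYP-D3(BJ)/def2-SVP in the gas phase. The two ends of the step are separated by a -32.0 kcal/mol reaction energy in electronic energy between the separate, relaxed molecules of the two sides at ωB97X-D/def2-TZVP//B3LYP-D3(BJ)/def2-SVP in the gas phase. In electronic energy in the gas phase, the change from B3LYP-D3(BJ)/def2-SVP to ωB97X-D/def2-TZVP//B3LYP-D3(BJ)/def2-SVP raises the barrier, counted from the separated molecules, by 9.8 kcal/mol.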